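At the reactant end of the path stand two molecules, `CC(=O)OCc1nncnn1` and `C#C`, and every bond there is as drawn. With labels on the reacting atoms, the step is `CC(=O)OC[c:9]1[n:7][n:5][cH:2][n:8][n:10]1.[CH:4]#[CH:1]>>CC(=O)OC[C@:9]12[N:7]=[N:5][C@H:2]([N:8]=[N:10]1)[CH:1]=[CH:4]2`.

The six-membered ring of the first molecule holds four nitrogens, N5, N7, N8 and N10, and two carbons, C2 and C9. C2 carries one hydrogen. C9 carries the side chain with the ester group. C1 and C4 are the two carbons of the triple bond, each with one hydrogen. 

As drawn, from left to right, this step is a Diels-Alder reaction of an azine with an alkyne.

Two bonds form, C9-C4 and C2-C1. As drawn in the product, C9 and C2 are then linked by three routes: through N7 and N5, through N10 and N8, and through C4 and C1. N7-N5 and N10-N8 rise to double bonds; C9-N7, C9-N10, N5-C2 and N8-C2 drop to single bonds; C4-C1 goes from a triple to a double bond. All four nitrogens stay in the drawn product, nothing leaves, and the side chain on C9 is drawn alike on both sides.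

The drawing leaves the energies and the path open. Here the level is B3LYP-D3(BJ)/def2-SVP in the gas phase, energies are told in electronic energy and a barrier is measured from the complex of the two partners, save where something else is named. The charges are IAO charges and the bond orders are of Wiberg's kind, in the IAO basis. How long are C9-C4 and C2-C1 partway up the climb? In the calculation, 26% into the stretch of the path in which the bonds change, the electronic energy at B3LYP-D3(BJ)/def2-SVP in the gas phase stands at 16.3 kcal/mol above the complex of the two partners; C9-C4 is 2.40 Å long (bond order 0.15), C2-C1 is 2.31 Å long (0.17).

Where does the transition state lie? On the computed path, the transition state is reached at 42% of the stretch of the path in which the bonds change.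

How high does it stand? The calculation finds a 19.3 kcal/mol barrier at B3LYP-D3(BJ)/def2-SVP in the gas phase, in electronic energy, above the complex of the two partners. Beside it stands a 21.9 kcal/mol barrier at ωB97M-V/def2-TZVP//B3LYP-D3(BJ)/def2-SVP in the gas phase, in electronic energy, above the complex of the two partners.

How far have the two forming bonds come at the transition state? Early or late is judged here by the bond orders: on average the two forming bonds have come 31% of their way at the transition state (early under 40%, late over 60%), which makes it early; the place on the way, in per cent of the stretch, is a second measure. Along the path the bonds change in one stage.

How long are C9-C4 and C2-C1 on the other side of the transition state? 76% into the stretch of the path in which the bonds change, the electronic energy at B3LYP-D3(BJ)/def2-SVP in the gas phase stands at 5.4 kcal/mol below the complex of the two partners; C9-C4 is 1.87 Å long (bond order 0.76), C2-C1 is 1.73 Å long (0.83). The path goes on beyond the point at 76% of that stretch: the energy there is still 29.4 kcal/mol above the minimum at the product end of the path. The whole step comes out with a -34.8 kcal/mol reaction energy at B3LYP-D3(BJ)/def2-SVP in the gas phase, in electronic energy, between the minima at the two ends of the path.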